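`c1ccc([CH2:9]/[CH:4]=[CH:3]\[CH:6]=[CH2:1])cc1>>c1ccc(/[CH:9]=[CH:4]/[CH:3]=[CH:6]\[CH3:1])cc1`

`CO[CH2:9]/[CH:4]=[CH:3]\[CH:6]=[CH2:1]>>CO/[CH:9]=[CH:4]/[CH:3]=[CH:6]\[CH3:1]`

One class holds both reactions shown: taken from left to right as drawn, either one is a [1,5]-sigmatropic hydrogen shift.

Both reactions share one chain of five carbon atoms, C1, C6, C3, C4 and C9, and one hydrogen atom, H9, and the bonds that differ between the two sides are the same in each. On the left-hand side of the phenyl member and of the methoxy member stands a compound whose open chain has two double bonds, a methylene end at C1, and H9 on the saturated carbon C9. On the right-hand side of each stands an isomer of that compound, with a methyl end at C1 and C9 now a doubly bonded carbon. The right-hand side has the new bond H9-C1, and H9-C9 is lost. C9-C4 and C3-C6 rise to double bonds; C6-C1 and C4-C3 drop to single bonds. The one group that is changed stands on C9 on both sides: a phenyl ring, joined through a ring carbon, in the phenyl member, and a methoxy group, joined through its oxygen, in the methoxy member. C9 is itself an atom whose bonds change, and it lies at the end of the chain opposite C1.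

Neither the kind of energy nor the medium changes: each number is an electronic reaction energy in the gas phase; for both members the reaction energy is taken between the reactant and the product, each at its lowest located minimum, right-hand side less left-hand side; two reaction energies within 1.0 kcal/mol of each other are too close to call; otherwise the more negative one is named as the lower; the four numbers rest on the structures optimised at B3LYP-D3(BJ)/def2-SVP. At B3LYP/def2-SVP, -8.3 kcal/mol is computed as the reaction energy of the phenyl member, -9.7 kcal/mol as that of the methoxy member; the two differ by 1.4 kcal/mol, with the methoxy member the lower. For the reaction energy at B3LYP-D3(BJ)/def2-SVP the calculation returns -7.4 kcal/mol for the phenyl member and -9.4 kcal/mol for the methoxy member; the two differ by 2.0 kcal/mol, with the methoxy member the lower. The methoxy member's reaction energy less the phenyl member's equals the energy of an exchange on paper, in which the methoxy member's reaction runs forwards and the phenyl member's backwards. The shifts from B3LYP/def2-SVP to B3LYP-D3(BJ)/def2-SVP are +0.9 kcal/mol (the phenyl member) and +0.3 kcal/mol (the methoxy member); the difference was -1.4 kcal/mol and becomes -2.0 kcal/mol: a change of 0.6 kcal/mol. The count for this class covers 146 pairs built from 105 reactions: a reaction energy shifts by 0.6 kcal/mol in the median, a difference by 0.4 kcal/mol (sizes only); eight in ten differences change by 0.8 kcal/mol at most; a lower member can be named at B3LYP/def2-SVP in 77 pairs: at B3LYP-D3(BJ)/def2-SVP the same member is lower in 68, the other in none, and the call is too close in 9; this pair is part of that count. For a pair of the class that was not counted, no correction is applied: the difference at B3LYP/def2-SVP is taken over at B3LYP-D3(BJ)/def2-SVP, and eight times out of ten that misses by 0.8 kcal/mol or less; the lower member stays the lower in 68 of 77 pairs that can be ranked; one reaction energy alone shifts by 0.6 kcal/mol in the median, more than the 0.4 kcal/mol of a difference but short of double; the accuracy of either level is not what these counts test. Held against that rule, this pair's difference changes by 0.6 kcal/mol, within the rule's 0.8 kcal/mol; and the methoxy member keeps the lower reaction energy from B3LYP/def2-SVP to B3LYP-D3(BJ)/def2-SVP.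

How often such an estimate holds was counted on some computed cases of the class; for further cases it may hold less often.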